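What would someone think first on seeing `[n:3]1[n:9][cH:1][o:7][cH:5]1` drawn beside `[N:3]([N+:9]#[CH:1])=[CH:5][O-:7]`? The forecaster reasoned that the delocalised stabilisation of the five-membered ring would have to be given up as the ring bond between oxygen and carbon stretches. It reasoned further that the electrons of that bond would stay on the oxygen, and that the positive charge would come to rest on the nitrogen next to the carbon.

What should that cost? The forecaster argued that separated charges with no surroundings to cushion them should place the product high above the reactant. It thought that the nitrogen lone pairs and the conjugation of the oxygen with the neighbouring imine would soften the cost but would not cancel it. The barrier was therefore expected to be high.

What should the saddle point look like? The forecaster inferred that a bond-breaking step with such an energy balance should have a transition state that resembles the product. It pictured the breaking bond stretched beyond its ring value, with some overlap expected to remain. The charge separation and the triple bond were expected to be largely in place there.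

What can be read from the drawings alone? The reactant is a ring of five atoms with one oxygen, two adjacent nitrogens and two carbons that each bear a hydrogen. O7-C1 breaks, and no new bond is drawn in the product. The product is an open chain in which N9 carries a formal positive charge and O7 a formal negative one.

The saddle point and the energies at B97-D3/def2-mSVP are those of the data set of Grambow, Pattanaik and Green: electronic energies in the gas phase, each side as the set optimised it. The set checked that the motion of the imaginary mode fits the bonds that change and reports no path followed down from the saddle point. Bond orders (Wiberg, IAO basis) and IAO charges are ours, at B3LYP-D3(BJ)/def2-SVP on the set's geometries, as is any energy named at that level.

How long is the breaking bond? The optimised ring has O7-C1 measuring 1.37 Å in the reactant, and the saddle point has O7-C1 measuring 2.41 Å at the transition state. On that distance: the forecast of 2.05 Å for O7-C1 was 0.36 Å too short.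

What do the bond orders say of the same picture? The analysis finds an O7-C1 bond order of 0.23, beside an N9-C1 bond order of 2.33. The other side of the oxygen shows an O7-C5 bond order of 1.70, and next to it stands a C5-N3 bond order of 1.22.

Where does the charge sit? For the oxygen the calculation gives a charge of -0.25 e on O7 in the reactant and a charge of -0.42 e on O7 at the transition state. The carbon that it leaves has a charge of 0.14 e on C1 in the reactant and a charge of -0.01 e on C1 at the transition state.

What kind of motion belongs to this saddle point? The frequencies include a single imaginary frequency of 254i cm-1.

How far has the breaking bond come? In terms of bond order, O7-C1 has made 85% of its change in bond order at the transition state. The blind forecast that the transition state would be late holds: the transition state is late.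

How do the two sides compare in energy? Between reactant and product the data set has a reaction energy that comes to 31.4 kcal/mol. For the way back there is a 6.5 kcal/mol reverse barrier above the product.

How high is the forward climb? It comes out as a barrier of 37.9 kcal/mol above the reactant. As for the height: the blind forecast of 48.0 kcal/mol for the barrier was 10.1 kcal/mol too high.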